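The forecaster thought of one cyclic event on seeing these two molecules. Partner A is `C[CH-:5]/[NH+:3]=[CH:4]/N`, which bears N3, C4 and C5, and partner B is `[CH3:2]O`, which bears H2 and C2. As drawn, partner A carries a methyl group on C5 and an amino group on C4, with a negative formal charge on C5 and a positive one on N3, and partner B carries a hydroxyl group on C2. C5-C2 forms, C4-H2 forms and C2-H2 breaks, and the reacting atoms make a ring of five at the transition state.

How high should the climb be? The forecaster reasoned that the carbon-hydrogen bond on C2 would be strong and hard to break. It argued that the hydroxyl group would give C2 only slight help as the hydrogen left. The amino group on C4 should make that end less willing to accept the hydrogen. A five-membered arrangement with a hydrogen in flight should carry a further cost. The forecaster concluded that these costs should all add to the barrier.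

What should the saddle point look like? The forecaster pictured C2-H2 as clearly stretched yet unbroken. It reasoned that the forming C5-C2 would still be long at that point. The forecaster judged that a strong driving force and a demanding reorganisation of bonds would balance each other. It concluded that the transition state should be central.

Now the height of the climb. Barriers are counted from the separated molecules; unless something else is named they are given in electronic energy, in the gas phase, at ωB97M-V/def2-TZVP//B3LYP-D3(BJ)/def2-SVP. In the calculation, the barrier in electronic energy above the separated molecules in the gas phase, always with the saddle point and the minima on both sides as optimised at B3LYP-D3(BJ)/def2-SVP, comes to 27.8 kcal/mol at B3LYP-D3(BJ)/def2-SVP, 30.9 kcal/mol at M06-2X/def2-TZVP and 29.5 kcal/mol at ωB97M-V/def2-TZVP. The blind forecast of 37.0 kcal/mol for the barrier in electronic energy above the separated molecules at ωB97M-V/def2-TZVP//B3LYP-D3(BJ)/def2-SVP in the gas phase came out 7.5 kcal/mol too high.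

Next, the distance between the two carbons that become bonded. The optimised structure has C5-C2 at 2.55 Å at the transition state, and the finished bond has C5-C2 at 1.54 Å at the product end of the path. The blind forecast of 2.25 Å for C5-C2 at the transition state came out 0.30 Å too short.

What of the bond that breaks? The path starts from C2-H2 at 1.10 Å at the reactant end of the path and reaches C2-H2 at 1.46 Å at the transition state. The forecast of 1.38 Å for C2-H2 came out 0.08 Å too short, which counts as a hit. Where does H2 stand at this point? C4-H2 at the transition state, 1.35 Å, is shorter than C2-H2, 1.46 Å.

Which pairing of frontier orbitals lies closer? Partner A brings the HOMO of partner A at -3.8 eV at B3LYP-D3(BJ)/def2-SVP, and partner B brings the LUMO of partner B at 1.4 eV at B3LYP-D3(BJ)/def2-SVP. The gap from the HOMO of partner B to the LUMO of partner A at B3LYP-D3(BJ)/def2-SVP, 7.7 eV, is larger than the gap from the HOMO of partner A to the LUMO of partner B at B3LYP-D3(BJ)/def2-SVP, 5.2 eV.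

Which way does charge go once the partners meet? The bond orders are of Wiberg's kind, in the IAO basis and the charges are IAO charges, at B3LYP-D3(BJ)/def2-SVP. Partner A has given up 0.18 e of charge at the transition state, and partner B has taken up 0.18 e of charge at the transition state. The carbon that attacks goes from -0.20 e on C5 at the reactant end of the path to -0.04 e on C5 at the transition state. Its target goes from -0.18 e on C2 at the reactant end of the path to -0.25 e on C2 at the transition state.

How far have the bonds come at the saddle point? The two bonds to N3 stand at a C5-N3 bond order of 1.41 and a C4-N3 bond order of 1.06. At the transition state, C4-H2 is further along than C5-C2, because the bond order of C5-C2 at the transition state, 0.29, is smaller than that of C4-H2, 0.51. The calculation finds that C5-C2 has covered 29% of the way to its product bond order at the transition state. For the hydrogen in transit, C4-H2 has covered 54% of the way to its product bond order, and C2-H2 has covered 52% of the way to its product bond order. Along the path the bonds change in one stage. The three forming and breaking bonds have made 45% of their change in bond order on average at the transition state. The blind forecast that the transition state would be central holds: this is a central transition state.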